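Take a look at the step as drawn: `CCC[C:9]#[N+:8][CH-:7][C:3](C)=[O:4]>>CCC[c:9]1[n:8][cH:7][c:3](C)[o:4]1`. What sits on the reacting atoms? C9 carries a propyl chain and a triple bond to N8, which bears the positive charge. N8 is joined to C7, which bears the negative charge and one hydrogen. C7 is joined to C3, and C3 carries a methyl group and a double bond to O4. You can see that C9 and O4 stand at the two ends of a chain of five atoms. The step drawn here, read from left to right, is a ring closure of a C-acyl nitrile ylide to an oxazole.

Which bond has to form? C9-O4 is the one new bond, and it closes the ring. C3-O4 drops to a single bond. C7-C3 rises to a double bond. C9-N8 drops to a double bond.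

The saddle point and the minima on both sides were optimised at B3LYP-D3(BJ)/def2-SVP, and every other level here is a single point on those structures. So what can you ask? How high is the barrier at the level of the geometry? What do the other levels give? How far do their numbers differ from the first?

For the energies, what follows is electronic energy at B3LYP-D3(BJ)/def2-SVP in the gas phase wherever nothing else is named, with each barrier counted from the reactant at its lowest located minimum. The ring closure has a 2.8 kcal/mol barrier in electronic energy above the reactant at its lowest located minimum at B3LYP-D3(BJ)/def2-SVP in the gas phase. What comes out when you keep the basis set and change the method? The calculation arrives at a 2.7 kcal/mol barrier in electronic energy above the reactant at its lowest located minimum at ωB97X-D/def2-SVP//B3LYP-D3(BJ)/def2-SVP in the gas phase. And with the same method on the other basis set? Here the step has a 2.6 kcal/mol barrier in electronic energy above the reactant at its lowest located minimum at ωB97X-D/def2-TZVP//B3LYP-D3(BJ)/def2-SVP in the gas phase.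

Now the reaction energies, in the same order. At the level of the geometry you get a -38.5 kcal/mol reaction energy in electronic energy between the separate, relaxed molecules of the two sides at B3LYP-D3(BJ)/def2-SVP in the gas phase. Next stands a -45.7 kcal/mol reaction energy in electronic energy between the separate, relaxed molecules of the two sides at ωB97X-D/def2-SVP//B3LYP-D3(BJ)/def2-SVP in the gas phase. Last comes a -44.4 kcal/mol reaction energy in electronic energy between the separate, relaxed molecules of the two sides at ωB97X-D/def2-TZVP//B3LYP-D3(BJ)/def2-SVP in the gas phase.

How far apart, then, do the barriers lie when you measure each against the level of the geometry? In electronic energy in the gas phase, the change from B3LYP-D3(BJ)/def2-SVP to ωB97X-D/def2-SVP//B3LYP-D3(BJ)/def2-SVP moves the barrier, counted from the reactant at its lowest located minimum, by 0.1 kcal/mol, which counts as about the same. And the remaining level? In electronic energy in the gas phase, the change from B3LYP-D3(BJ)/def2-SVP to ωB97X-D/def2-TZVP//B3LYP-D3(BJ)/def2-SVP moves the barrier, counted from the reactant at its lowest located minimum, by 0.2 kcal/mol, which counts as about the same.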